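How high is the barrier of this step at each of the available levels of theory, and how far does each single-point number lie from that of the level used for the geometries?

The ring in which the bonds change, in `CC(=O)[N-:2]/[N+:7](C)=[N:9]/C.c1cncc([C:6]#[CH:8])c1>>CC(=O)[N:2]1[N:7](C)[N:9](C)[C:6](c2cccnc2)=[CH:8]1`, holds five atoms at the saddle point: N2, N7 and N9 from `C/N=[N+](\C)[N-]C(C)=O`, and C6 and C8 from `C#Cc1cccnc1`. The step drawn here, read from left to right, is a 1,3-dipolar cycloaddition of an azimine to an alkyne.

The structures show what has to happen. In the three-nitrogen chain, N7 stands in the middle with a formal positive charge and a methyl group. N2 carries the acetyl group and a formal negative charge, and N9 carries the second methyl group. In the alkyne, C6 bears the pyridine ring, while C8 is the terminal carbon with its hydrogen. Two bonds form, N9-C6 and N2-C8, and these close a five-membered ring in the product. N9-N7 drops to a single bond. C6-C8, a triple bond on the left, is a double bond in the drawn product.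

The saddle point and the minima on both sides were optimised at B3LYP-D3(BJ)/def2-SVP, and each other level named here is a single point on those geometries. The level is B3LYP-D3(BJ)/def2-SVP in the gas phase and the energies are given in electronic energy, unless something else is named; a barrier is counted from the separated molecules.

Two questions are open. What does the geometry's own level give for the step? What does each single point give, and in which direction and by how much does its barrier differ?

The calculation finds a 4.5 kcal/mol barrier in electronic energy above the separated molecules at B3LYP-D3(BJ)/def2-SVP in the gas phase. The complete step comes with a -68.9 kcal/mol reaction energy in electronic energy between the separate, relaxed molecules of the two sides at B3LYP-D3(BJ)/def2-SVP in the gas phase.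

Now the single points, one level after the other. The next entry is a 14.2 kcal/mol barrier in electronic energy above the separated molecules at B3LYP/6-31G(d)//B3LYP-D3(BJ)/def2-SVP in the gas phase. For the complete step, this single point returns a -58.7 kcal/mol reaction energy in electronic energy between the separate, relaxed molecules of the two sides at B3LYP/6-31G(d)//B3LYP-D3(BJ)/def2-SVP in the gas phase. How large is the shift in the barrier? In electronic energy in the gas phase, the change from B3LYP-D3(BJ)/def2-SVP to B3LYP/6-31G(d)//B3LYP-D3(BJ)/def2-SVP raises the barrier, counted from the separated molecules, by 9.6 kcal/mol.

The remaining single point yields a 12.4 kcal/mol barrier in electronic energy above the separated molecules at ωB97X-D/def2-TZVP//B3LYP-D3(BJ)/def2-SVP in the gas phase. Its entry for the complete step is a -65.8 kcal/mol reaction energy in electronic energy between the separate, relaxed molecules of the two sides at ωB97X-D/def2-TZVP//B3LYP-D3(BJ)/def2-SVP in the gas phase. The same question applies to this barrier, and in electronic energy in the gas phase, the change from B3LYP-D3(BJ)/def2-SVP to ωB97X-D/def2-TZVP//B3LYP-D3(BJ)/def2-SVP raises the barrier, counted from the separated molecules, by 7.8 kcal/mol.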